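Look first at what sits on the reacting atoms in `Clc1ccc([C:6]#[N+:5][S-:2])cc1.CS[C:8]#[C:1]C>>CS[c:8]1[c:6](-c2ccc(Cl)cc2)[n:5][s:2][c:1]1C`. C6 carries the chlorophenyl ring and is bonded to N5, and N5 is bonded to the terminal sulfur S2, which bears the formal negative charge. On the alkyne, C8 carries the methylthio group and C1 carries a methyl group. What must change? C6-C8 forms, and S2-C1 forms. The product holds a ring of five atoms, with the chlorophenyl ring, the methylthio group and the methyl group on its three carbons.

The step drawn here, read from left to right, is a 1,3-dipolar cycloaddition of a nitrile sulfide to an alkyne.

What would you expect from the structures alone? The forecaster reasoned that a weak sulfur-nitrogen linkage and a poorly stabilised dipole should make bending the dipole cheap. It thought that the two substituents on the alkyne would raise the barrier somewhat. The forecaster judged that pairing C1 with S2 and C8 with C6 would be imperfectly matched, and that this should add a bit to the barrier. It reasoned that the lone pairs on the methylthio sulfur could help at C8 as the new bond grew. The forecaster weighed the reactive dipole against this alkyne and expected a clearly surmountable barrier. For the whole step, the forecaster argued that two pi bonds would be traded for two sigma bonds and an aromatic ring. It expected the loss of a high-energy dipole to make the step strongly downhill.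

How high is the barrier, then? Unless something else is named, an energy here is an electronic energy at ωB97M-V/def2-TZVP on geometries from B3LYP-D3(BJ)/def2-SVP in the gas phase, and a barrier is counted from the separated molecules. The calculation gives an 11.0 kcal/mol barrier in electronic energy above the separated molecules at ωB97M-V/def2-TZVP//B3LYP-D3(BJ)/def2-SVP in the gas phase. The blind forecast of 14.0 kcal/mol for the barrier in electronic energy above the separated molecules at ωB97M-V/def2-TZVP//B3LYP-D3(BJ)/def2-SVP in the gas phase was 3.0 kcal/mol too high.

Now go from one kind of energy to the next. With zero-point energy included, you have an 11.6 kcal/mol barrier in electronic energy with zero-point energy above the separated molecules at ωB97M-V/def2-TZVP//B3LYP-D3(BJ)/def2-SVP in the gas phase. Next comes an 11.3 kcal/mol barrier in enthalpy above the separated molecules at ωB97M-V/def2-TZVP//B3LYP-D3(BJ)/def2-SVP in the gas phase. And free energy? Here you meet a 23.9 kcal/mol barrier in free energy (harmonic, 1 atm) above the separated molecules at ωB97M-V/def2-TZVP//B3LYP-D3(BJ)/def2-SVP in the gas phase.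

The treatment of low modes after Grimme places each vibration's entropy between that of a harmonic oscillator and that of a free rotor, closer to the rotor the softer the vibration, while zero-point energy and enthalpy stay harmonic. With that treatment you get a 24.8 kcal/mol barrier in free energy (low modes after Grimme, 1 atm) above the separated molecules at ωB97M-V/def2-TZVP//B3LYP-D3(BJ)/def2-SVP in the gas phase. Change the standard state and the harmonic treatment gives a 22.0 kcal/mol barrier in free energy (harmonic, 1 M) above the separated molecules at ωB97M-V/def2-TZVP//B3LYP-D3(BJ)/def2-SVP in the gas phase. The low-mode treatment then gives a 22.9 kcal/mol barrier in free energy (low modes after Grimme, 1 M) above the separated molecules at ωB97M-V/def2-TZVP//B3LYP-D3(BJ)/def2-SVP in the gas phase.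

From where do you count? The complex of the two partners is the other starting point, and from it you find an 18.4 kcal/mol barrier in electronic energy above the complex of the two partners at ωB97M-V/def2-TZVP//B3LYP-D3(BJ)/def2-SVP in the gas phase. For free energy, the same start carries a 19.8 kcal/mol barrier in free energy (harmonic, 1 atm) above the complex of the two partners at ωB97M-V/def2-TZVP//B3LYP-D3(BJ)/def2-SVP in the gas phase. Counted from the complex of the two partners the barrier in electronic energy at B3LYP-D3(BJ)/def2-SVP in the gas phase is 9.8 kcal/mol higher than counted from the separated molecules. Keep basis-set superposition in mind: with a double-zeta basis, partners that sit close use each other's basis functions, so the complex and the saddle point both come out a few kcal/mol too low relative to the separated molecules.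

Where does the step lead? The two sides show a reaction energy in electronic energy between the separate, relaxed molecules of the two sides at ωB97M-V/def2-TZVP//B3LYP-D3(BJ)/def2-SVP in the gas phase that comes to -85.0 kcal/mol. The blind forecast of -66.0 kcal/mol for the reaction energy in electronic energy between the separate, relaxed molecules of the two sides at ωB97M-V/def2-TZVP//B3LYP-D3(BJ)/def2-SVP in the gas phase was 19.0 kcal/mol too high. The path has a reaction energy in electronic energy between the minima at the two ends of the path at ωB97M-V/def2-TZVP//B3LYP-D3(BJ)/def2-SVP in the gas phase that comes to -77.7 kcal/mol. It also has a reaction energy in electronic energy between the minima at the two ends of the path at B3LYP-D3(BJ)/def2-SVP in the gas phase that comes to -68.8 kcal/mol.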